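Look at what is drawn: `C1C(Br)([C@]1(C(NCCCn1cn[c:6](c1)[Cl:9])=O)C)Br.c1[n-:3]ncc1>>c1ccn[n:3]1-[c:6]1ncn(CCCNC(=O)[C@]2(CC2(Br)Br)C)c1.[Cl-:9]`. Start with C6. It sits in a five-membered ring with two nitrogens and carries Cl9. On one side of C6 stands a ring nitrogen, on the other a ring carbon with its hydrogen. The other ring nitrogen carries a three-carbon chain that runs to an amide and a dibrominated cyclopropane. Now N3: it is the charged nitrogen of the pyrazolide, and its neighbours are a second ring nitrogen and a ring carbon. Between the two sides, C6-N3 forms and C6-Cl9 breaks. The drawing shows an attack of an anionic nucleophile at an aromatic carbon that carries a halogen.

How high is the barrier of this step? And is that one number, or several? You need a setting before you can answer. For this case, energies are gas-phase electronic energy, counted from the isolated molecules, except where stated. Both geometries and energies were computed with OrbMol v2 (a neural network potential). There you have a 4.4 kcal/mol barrier in electronic energy above the isolated molecules. The path started from a single initial conformer.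

What happens when you leave the bare electronic energy? In the treatment after Grimme, each vibration's entropy lies between that of a harmonic oscillator and that of a free rotor, the softer the vibration the closer to the rotor, while zero-point energy and enthalpy stay harmonic. In free energy (298 K and 1 atm, low modes after Grimme), the barrier from the separated molecules stands 13.0 kcal/mol higher than in electronic energy. Your number is now a 17.4 kcal/mol barrier in free energy above the isolated molecules.

Where does the count begin? You have two choices: the two separate partners, or the minimum in which they lie together. The second choice gives a 44.4 kcal/mol barrier in electronic energy above the two partners' complex. From the complex of both partners the electronic barrier is 40.0 kcal/mol higher than from the isolated molecules. The calculation also has a 44.9 kcal/mol barrier in free energy above the two partners' complex.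

And where does the step go? It has a reaction energy of -28.4 kcal/mol in electronic energy between the minima at either end, the products lying together as one complex (a count from the complex of the reactants, not from the separated molecules). The potential imitates ωB97M-V with def2-TZVPD. The energy of the saddle point was lowered by three tenths of a kcal/mol, a shift fitted to DFT on steps of this kind. The drawing leaves out a hydrogen bond from a hydrogen on nitrogen of the substrate to a ring nitrogen of the pyrazolide, present at the start and at the transition state.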